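The forecaster in this case had the structures, the bonds that change, the level, the medium and the question; every energy, length and bond order of the calculation lay out of its sight. The step as drawn is `C[C:5](N)=[O:7].N[C:1](=O)[CH3:2]>>C[C:5](N)([O:7][C:1](N)=O)[CH3:2]`. Partner A is `CC(N)=O`, which bears C1 and C2, and partner B is `CC(N)=O`, which bears C5 and O7. Both partners are the same compound, and the labels alone tell them apart. In each, a carbonyl carbon carries a methyl group, an amino group and a doubly bonded oxygen. On the right of the arrow, C5 has four single bonds: to two methyl groups, to the amino group and to O7. O7 links it to C1, which still carries its amino group and its own doubly bonded oxygen. Read bond by bond, C2-C5 forms, C1-O7 forms, C2-C1 breaks and C5-O7 drops to a single bond. The methyl group C2 passes from C1 to C5, and O7 takes its place on C1. The four reacting atoms C1, C2, C5 and O7 make up the ring of the transition state.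

From these drawings the forecaster reasoned that a concerted shift of a methyl group across a four-membered arrangement would be intrinsically costly. The forecaster thought that the migrating carbon would have no good orbital overlap as a bridge between C1 and C5. The forecaster argued that the amino groups should make C1 a poor electrophile. The forecaster reasoned that the product would sacrifice the conjugation of one amide, and it concluded that the step should be clearly endothermic. The transition state should then be late and should resemble the product more than the reactants. The forecaster expected C1-O7 to be fairly well formed there, and it expected the methyl group to sit roughly midway between C1 and C5 on long, weak partial bonds. The forecaster concluded that a poor match of the reacting centers, the four-center geometry and the lost conjugation should all push the electronic barrier up.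

The calculation can now be taken item by item. The path has a single stage. The carbon-carbon bond being made reaches C2-C5 at 1.54 Å at the product end of the path, and the saddle point has C2-C5 at 2.31 Å at the transition state. The forecast of 2.10 Å for C2-C5 came out 0.21 Å too short. On the oxygen side, the optimised structures give C1-O7 at 1.35 Å at the product end of the path and C1-O7 at 1.53 Å at the transition state. The forecast of 1.80 Å for C1-O7 came out 0.27 Å too long. The bond that breaks starts from C2-C1 at 1.51 Å at the reactant end of the path and stands at C2-C1 at 2.08 Å at the transition state.

Next come the bond orders. Bond orders are Wiberg bond orders in the IAO basis and charges are IAO charges, at B3LYP-D3(BJ)/def2-SVP. The saddle point carries a bond order of 0.25 for C2-C5 at the transition state, a bond order of 0.68 for C1-O7 and a bond order of 0.42 for C2-C1. The carbonyl link of partner B carries a bond order of 1.09 for C5-O7. Against the two ends of the path, C2-C5 has made 25% of its change in bond order, while C1-O7 has made 65% of its change in bond order. C2-C1 has made 58% of its change in bond order, and the three forming and breaking bonds have made 49% of their change in bond order on average. On the look of the saddle point as a whole, the blind forecast that the transition state would be late does not hold: the saddle point is central. Along the path C2-C5 lags behind C1-O7. At the transition state, C2-C5 is less advanced than C2-C1. Charge moves between the molecules as well: partner A has taken up 0.25 e of charge at the transition state. On the frontier orbitals, the gap from the HOMO of partner A to the LUMO of partner B at B3LYP-D3(BJ)/def2-SVP, 7.6 eV, and the gap from the HOMO of partner B to the LUMO of partner A at B3LYP-D3(BJ)/def2-SVP, 7.6 eV, are about the same.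

The height of the step comes last. Barriers are counted from the separated molecules; unless something else is named they are given in electronic energy, in the gas phase, at ωB97M-V/def2-TZVP//B3LYP-D3(BJ)/def2-SVP. Pulling each molecule into its saddle-point shape has a price, and here the electronic distortion energy of partner A at B3LYP-D3(BJ)/def2-SVP in the gas phase, 68.4 kcal/mol, is larger than that of partner B, 16.5 kcal/mol. The 68.4 kcal/mol of electronic energy to distort partner A, the 16.5 kcal/mol of electronic energy to distort partner B and the electronic interaction energy of -7.2 kcal/mol between them add up to the barrier of 77.7 kcal/mol in electronic energy above the separated molecules at B3LYP-D3(BJ)/def2-SVP in the gas phase. For the full climb, the calculation arrives at an 81.0 kcal/mol barrier in electronic energy above the separated molecules at ωB97M-V/def2-TZVP//B3LYP-D3(BJ)/def2-SVP in the gas phase. The blind forecast of 72.0 kcal/mol for the barrier in electronic energy above the separated molecules at ωB97M-V/def2-TZVP//B3LYP-D3(BJ)/def2-SVP in the gas phase came out 9.0 kcal/mol too low.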